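The question: how high is the barrier of this step, and from what, and in which kind of energy, is that barrier counted?

In the reaction `O=C1CC/[N+:7](=[CH:8]/C2CCC2)[N-:5]1.[CH2:1]=[O:4]>>O=C1CC[N:7]2[C@@H:8](C3CCC3)[CH2:1][O:4][N:5]12`, C8 carries one hydrogen and a cyclobutyl group and is double-bonded to N7. N7 bears the positive formal charge and N5 the negative one, and N5 sits next to the ring carbonyl group. The ring of that molecule has five atoms. In the other molecule, C1 carries two hydrogens and is double-bonded to O4. Two bonds form, C8-C1 and N5-O4. C8-N7 drops to a single bond, and C1-O4 drops to a single bond.

The step drawn here, read from left to right, is a 1,3-dipolar cycloaddition of an azomethine imine to a carbonyl group. This way round is one of two ways in which these two partners could add; calculation alone does not settle which way such partners take in an experiment.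

Three questions are open. How high is the saddle point? How does that height move from one kind of energy to the next? Where does the count begin?

The setting, unless another is named: electronic energy, ωB97M-V/def2-TZVP//B3LYP-D3(BJ)/def2-SVP, the gas phase, with a barrier measured from the separated molecules. The climb comes out as a barrier of 17.7 kcal/mol at ωB97M-V/def2-TZVP//B3LYP-D3(BJ)/def2-SVP in the gas phase, in electronic energy, above the separated molecules.

Zero-point energy enters next, and the step has a barrier of 20.6 kcal/mol at ωB97M-V/def2-TZVP//B3LYP-D3(BJ)/def2-SVP in the gas phase, in electronic energy with zero-point energy, above the separated molecules. The next kind is enthalpy, with a barrier of 19.2 kcal/mol at ωB97M-V/def2-TZVP//B3LYP-D3(BJ)/def2-SVP in the gas phase, in enthalpy, above the separated molecules. Free energy comes then, with a barrier of 32.5 kcal/mol at ωB97M-V/def2-TZVP//B3LYP-D3(BJ)/def2-SVP in the gas phase, in free energy (harmonic, 1 atm), above the separated molecules.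

The treatment of low modes after Grimme gives each vibration an entropy between that of a harmonic oscillator and that of a free rotor, closer to the rotor the softer the vibration, and leaves zero-point energy and enthalpy harmonic. This treatment places the saddle point at a barrier of 32.5 kcal/mol at ωB97M-V/def2-TZVP//B3LYP-D3(BJ)/def2-SVP in the gas phase, in free energy (low modes after Grimme, 1 atm), above the separated molecules.

The last thing to vary is the standard state. The harmonic treatment then gives a barrier of 30.6 kcal/mol at ωB97M-V/def2-TZVP//B3LYP-D3(BJ)/def2-SVP in the gas phase, in free energy (harmonic, 1 M), above the separated molecules. The treatment after Grimme gives a barrier of 30.7 kcal/mol at ωB97M-V/def2-TZVP//B3LYP-D3(BJ)/def2-SVP in the gas phase, in free energy (low modes after Grimme, 1 M), above the separated molecules.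

The two partners also form a complex, and that minimum offers a second zero. Counted from there, the step has a barrier of 25.6 kcal/mol at ωB97M-V/def2-TZVP//B3LYP-D3(BJ)/def2-SVP in the gas phase, in electronic energy, above the complex of the two partners. The free-energy count from that complex gives a barrier of 30.3 kcal/mol at ωB97M-V/def2-TZVP//B3LYP-D3(BJ)/def2-SVP in the gas phase, in free energy (harmonic, 1 atm), above the complex of the two partners.

How far apart do the two zeros lie? Counted from the complex of the two partners the barrier in electronic energy at B3LYP-D3(BJ)/def2-SVP in the gas phase is 9.6 kcal/mol higher than counted from the separated molecules. The depth of the complex is no sharp number here: in a double-zeta basis close partners borrow each other's basis functions, and that lowers both the complex and the transition state by a few kcal/mol against the separated molecules.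

Where does the step lead? The step has a 20.3 kcal/mol reaction energy at B3LYP-D3(BJ)/def2-SVP in the gas phase, in electronic energy, between the minima at the two ends of the path. The calculation finds a 13.1 kcal/mol reaction energy at ωB97M-V/def2-TZVP//B3LYP-D3(BJ)/def2-SVP in the gas phase, in electronic energy, between the minima at the two ends of the path.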